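I start from the step as drawn: `FC(F)(F)[C:4]([C:1]1=[C:7]([CH3:8])CCCC1)=[O:3]>>FC(F)(F)/[C:4](=[C:1]1\CCCC[C:7]1=[CH2:8])[OH:3]`. H8-O3 has to form and H8-C8 has to break. That makes one bond made and one bond broken, and both involve the same hydrogen, H8. In the reactant H8 stands on the methyl carbon C8. In the product it stands on the oxygen O3. As drawn, from left to right, this step is a [1,5] sigmatropic shift of hydrogen from a methyl group, cis to the carbonyl group, to the oxygen of an enone or enal, giving a dienol.

Now I read the skeleton. C8 is attached to C7. C7 is double-bonded to C1. C1 carries C4. C4 carries the trifluoromethyl group and is double-bonded to O3. C1 and C7 both belong to a six-membered carbon ring. The chain from C8 to O3 has to rewrite its bonds. C8-C7 rises to a double bond. C7-C1 drops to a single bond. C1-C4 rises to a double bond. C4-O3 drops to a single bond. The product then has a methylene end on C7 and a hydroxyl group on C4.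

Three questions are open. How high is the saddle point that carries H8 from C8 to O3? Where does the product lie against the reactant? How far do the numbers differ from level to level? I take them in turn.

The saddle point and the minima on both sides were optimised at B3LYP-D3(BJ)/def2-SVP. Every other level I use is a single point on those geometries. I begin with the level of the optimisation. Unless the sentence names something else, read every energy as electronic energy at B3LYP-D3(BJ)/def2-SVP in the gas phase and every barrier as measured from the reactant at its lowest located minimum. The calculation gives a barrier of 28.3 kcal/mol at B3LYP-D3(BJ)/def2-SVP in the gas phase, in electronic energy, above the reactant at its lowest located minimum. For the far end of the step I note a 10.8 kcal/mol reaction energy at B3LYP-D3(BJ)/def2-SVP in the gas phase, in electronic energy, between the reactant and the product, each at its lowest located minimum.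

Next I take B3LYP/6-31G(d). The single points return a barrier of 32.3 kcal/mol at B3LYP/6-31G(d)//B3LYP-D3(BJ)/def2-SVP in the gas phase, in electronic energy, above the reactant at its lowest located minimum. For the two minima I write down a 15.2 kcal/mol reaction energy at B3LYP/6-31G(d)//B3LYP-D3(BJ)/def2-SVP in the gas phase, in electronic energy, between the reactant and the product, each at its lowest located minimum. Going from B3LYP-D3(BJ)/def2-SVP to B3LYP/6-31G(d)//B3LYP-D3(BJ)/def2-SVP, in electronic energy in the gas phase, raises the barrier, counted from the reactant at its lowest located minimum, by 4.0 kcal/mol.

Now I turn to ωB97M-V/def2-TZVP. Here I get a barrier of 31.1 kcal/mol at ωB97M-V/def2-TZVP//B3LYP-D3(BJ)/def2-SVP in the gas phase, in electronic energy, above the reactant at its lowest located minimum. The two minima give a 9.3 kcal/mol reaction energy at ωB97M-V/def2-TZVP//B3LYP-D3(BJ)/def2-SVP in the gas phase, in electronic energy, between the reactant and the product, each at its lowest located minimum. Going from B3LYP-D3(BJ)/def2-SVP to ωB97M-V/def2-TZVP//B3LYP-D3(BJ)/def2-SVP, in electronic energy in the gas phase, raises the barrier, counted from the reactant at its lowest located minimum, by 2.8 kcal/mol.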